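Bonds to make and break in `[O:5]=[CH2:3].[H]/N=C(\N)[O:1][CH:8]=C>>[H]/N=C(\N)[O:1][CH2:3][O:5][CH:8]=C`: C3-O1 and C8-O5 form, C8-O1 breaks, C3-O5 drops to a single bond. The bonds that change in this step: two carbon-oxygen bonds form, a carbon-oxygen bond breaks and a carbon-oxygen double bond becomes a single bond; the members of its class, steps that start from two molecules, drawn from a public data set and recomputed here, share this pattern. In the steps of one class the same bonds change and the same ones share an atom; the members have at most 10 non-hydrogen atoms.

The small partner is formaldehyde: C3 carries two hydrogens and a double bond to O5. The other partner is an open chain, and neither molecule carries a formal charge. In that chain, O1 is a bridging oxygen with two single bonds, one to C8 and one to an unlabelled carbon. The unlabelled carbon bears an amino nitrogen and, through a double bond, an imine nitrogen with one hydrogen on it. C8 is the inner carbon of a vinyl group: it bears one hydrogen and a double bond to a terminal methylene, and its remaining bond is the one to O1. Of the four reacting atoms, C3 and O5 belong to formaldehyde, while C8 and O1 belong to the other molecule. At the saddle point these reacting atoms form a ring of four atoms. The product is an open chain with a new methylene bridge: C3 bears its two hydrogens and single bonds to O1 and O5, and O5 now bears the vinyl carbon C8.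

Gas phase, electronic energies, barriers from the separated molecules; the geometries come from B3LYP-D3(BJ)/def2-SVP. The barrier of this step: 60.5 kcal/mol at B3LYP-D3(BJ)/def2-SVP; 62.7 kcal/mol at ωB97M-V/def2-TZVP; the move, +2.2 kcal/mol. Of its class 102 steps are computed alike: for them that move has a median of +2.9 kcal/mol, and eight of ten lie between +1.4 kcal/mol and +4.6 kcal/mol: this step lies inside that span. For a next step of this class computed alike, add the class's median to its barrier at B3LYP-D3(BJ)/def2-SVP and allow 1.7 kcal/mol either way for the barrier at ωB97M-V/def2-TZVP: eight of ten or more of the counted steps lay inside. Left as it stands, this step's 60.5 kcal/mol at B3LYP-D3(BJ)/def2-SVP lies 2.2 kcal/mol from its barrier at ωB97M-V/def2-TZVP; the class's median added gives a sum of 63.4 kcal/mol, 0.7 kcal/mol away: within the allowance. This step is one of the 102 steps counted.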